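`c1(N)c([c:1]([C@@H:4]2[CH2:6][CH2:5][CH2:3][N:8]([CH3:2])[CH2:7]2)cc(n1)-c1ccccc1O)C#N`

Every bond stays in place on both sides of the step, as do the pyridine ring with its amino and cyano groups, the hydroxyphenyl ring attached to it, and the configuration at C4. The molecule is `c1(N)c([c:1]([C@@H:4]2[CH2:6][CH2:5][CH2:3][N:8]([CH3:2])[CH2:7]2)cc(n1)-c1ccccc1O)C#N`. The moving part is the piperidine ring, C3-C5-C6-C4-C7-N8, closed by the bond from N8 back to C3; C4 carries the pyridine ring through C1, and N8 carries the methyl carbon C2. The step is a piperidine ring passing out of its chair. The chair is the one in which C1 on C4 is axial and C2 on N8 is equatorial. The path starts from this chair, which need not be the lower one. A chair lies at the start and a twist-boat at the end. Both energies and geometries come from a neural network potential, OrbMol v2.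

The forecaster began from the ordinary cost of taking a saturated amine ring out of its chair, with a crest where torsions around several ring bonds eclipse and a twist-boat well below that crest. It judged that the nitrogen softened this baseline a little, as N8 carries a hydrogen fewer, which removes some eclipsing and lets the ring flatten more easily. It then noted that the start was not the best chair, for the pyridine ring on C4 stood axial and pressed on the axial hydrogen of its own face. That crowding seemed moderate, as N8 offered only its lone pair across the ring with the methyl C2 equatorial, and the electron-poor ring could rest over that lone pair, an attraction favouring the start. In the twist-boat C1 could swing toward a pseudo-equatorial direction and release the crowding, yet the lone-pair contact would be lost and the cyano group beside C1 would limit rotation of the pyridine ring. The forecaster therefore placed the end a moderate way above the start, and left the crest only slightly under the baseline, as strain relief had only partly developed there.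

Energies are gas-phase electronic energy, measured from the first minimum, save where noted. The path crosses a saddle point 10.3 kcal/mol above the start in electronic energy. The barrier comes from one starting conformer. The second minimum sits 4.9 kcal/mol above the first in electronic energy. The profile also holds a return barrier of 5.4 kcal/mol in electronic energy. The thermal treatment gives a barrier of 10.1 kcal/mol in free energy at 298 K, Grimme's treatment of low modes. The free energy of the step at 298 K comes to 4.0 kcal/mol. The potential was built to copy ωB97M-V with def2-TZVPD. What does the ring do along the path? The ring's puckering amplitude goes from 0.56 Å in the chair to 0.58 Å in the transition structure and to 0.79 Å in the twist-boat. How does the nitrogen behave? The total of the bond angles around N8 moves from about 335° through 329° at the transition state to about 335°. The inverted chair lies beyond this step and was not calculated. How did the forecast stand against the calculation? On the barrier in electronic energy the forecaster said 9.8 kcal/mol, which is 0.5 kcal/mol too low. For the end minus the start in electronic energy the forecast came to 4.0 kcal/mol, 0.9 kcal/mol too low.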